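What sits around the reacting atoms? In `C[C:5]([CH3:8])=[C:1](C)/[CH:2]=[N:7]/c1ccccc1F` the nitrogen N7 carries a 2-fluorophenyl ring and is doubly bonded to C2. C2 is joined to C1, C1 is doubly bonded to C5, and C5 holds the methyl carbon C8, which bears the hydrogen H8. The partner `C[C:5]([CH3:8])=[C:1](C)/[CH:2]=[N:7]/c1ccoc1` keeps this chain and has a 3-furyl ring on N7.

What has to happen? The step is drawn as `C[C:5]([CH3:8])=[C:1](C)/[CH:2]=[N:7]/c1ccccc1F>>C[C:5](=[CH2:8])/[C:1](C)=[CH:2]\[NH:7]c1ccccc1F`. H8 moves from C8 to N7: H8-N7 forms and H8-C8 breaks. C8-C5 rises to a double bond, C1-C2 rises to a double bond, C5-C1 drops to a single bond and C2-N7 drops to a single bond. The 3-furyl member is drawn with these bond changes too. The group that varies stands directly on N7, an atom that gains a bond.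

What should the swap on N7 do? The forecaster reasoned that the transfer would depend on how willing the nitrogen was to receive the hydrogen. The forecaster argued that the ortho fluorine would draw electron density away from N7 and leave it a poorer acceptor. It thought that the fluorine would also stand in the way of the incoming hydrogen. The forecaster judged that the oxygen of the 3-furyl ring would donate into that ring and let the nitrogen keep its lone-pair character. Effects passed through one ring onto the nitrogen were expected to be weak. The forecaster concluded that the two barriers would lie close and that the 3-furyl member would lie slightly below the other.

Energies are given in electronic energy at ωB97M-V/def2-TZVP//B3LYP-D3(BJ)/def2-SVP in the gas phase and a barrier is counted from the reactant at its lowest located minimum, unless something else is named. On the order of the pair, the blind forecast that the 3-furyl member would have the lower barrier does not hold: the barrier in electronic energy above the reactant at its lowest located minimum at ωB97M-V/def2-TZVP//B3LYP-D3(BJ)/def2-SVP in the gas phase for the 2-fluorophenyl member, 30.2 kcal/mol, is lower than that for the 3-furyl member, 31.5 kcal/mol. The blind forecast of 1.5 kcal/mol for the gap by which the 3-furyl member would lie below the other, both barriers taken in electronic energy above the reactant at its lowest located minimum at ωB97M-V/def2-TZVP//B3LYP-D3(BJ)/def2-SVP in the gas phase, came out 2.8 kcal/mol too large. Across the pair, the barrier in electronic energy above the reactant at its lowest located minimum at ωB97M-V/def2-TZVP//B3LYP-D3(BJ)/def2-SVP in the gas phase of the 2-fluorophenyl member lies 1.3 kcal/mol below that of the 3-furyl member.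

What do the two transition states look like? By bond order is meant the Wiberg bond order in the IAO basis, by charge the IAO charge, at B3LYP-D3(BJ)/def2-SVP. The varied group stands on N7. The bonds to ask about are H8-N7 and then H8-C8. At the transition state of the 2-fluorophenyl member, H8-C8 and H8-N7 are about equally far along, and H8-C8 and H8-N7 are about equally far along at the transition state of the 3-furyl member. For the reacting atoms side by side, the two members are about the same in the share of its change in bond order that H8-N7 has made, the share of its change in bond order that H8-C8 has made, the charge on H8, the charge on C8 and the charge on N7, all at the transition state. The transition state is central in both members.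

Where does the step end? The reaction energy in electronic energy between the reactant and the product, each at its lowest located minimum at ωB97M-V/def2-TZVP//B3LYP-D3(BJ)/def2-SVP in the gas phase for the 3-furyl member, 4.7 kcal/mol, is higher than that for the 2-fluorophenyl member, 1.9 kcal/mol.

And with the energies taken at the geometry's own level? The barrier in electronic energy above the reactant at its lowest located minimum at B3LYP-D3(BJ)/def2-SVP in the gas phase for the 2-fluorophenyl member, 26.0 kcal/mol, is lower than that for the 3-furyl member, 27.3 kcal/mol.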